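A: When people quote "the barrier" for this ring losing carbon dioxide, which number do they mean, and could they mean another?

B: Let us begin with the drawing, `O=[C:4]1[CH2:5][C:8](c2cc(F)cc(F)c2)=[CH:3][CH2:2][O:7]1`. C4 is the carbonyl carbon: it carries the oxygen outside the ring, the ring oxygen O7 and the methylene carbon C5. Next to C5 stands C8, which bears the difluorophenyl group and is double-bonded to C3. C3 is joined to the second methylene carbon, C2, and C2 is joined back to O7. The reactant is a six-membered ring.

Now see what has to change to reach `O=[C:4]=[O:7]` and `[CH2:2]=[CH:3][C:8](=[CH2:5])c1cc(F)cc(F)c1`. Two bonds break, C5-C4 and C2-O7. C5-C8 rises to a double bond, C3-C2 rises to a double bond, O7-C4 rises to a double bond, and C8-C3 drops to a single bond.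

The step drawn here, read from left to right, is a retro-hetero-Diels-Alder loss of carbon dioxide from a 3,6-dihydro-2-pyranone to a diene.

Three questions are open. How high is the saddle point of this step? From which minimum is that height counted? And what becomes of the height when the same structures are taken to other levels of theory?

We need a convention before we can quote any energy: barriers are counted from the reactant at its lowest located minimum; unless something else is named they are given in electronic energy, in the gas phase, at ωB97M-V/def2-TZVP//B3LYP-D3(BJ)/def2-SVP. On that count, the calculation gives the step a 43.2 kcal/mol barrier in electronic energy above the reactant at its lowest located minimum at ωB97M-V/def2-TZVP//B3LYP-D3(BJ)/def2-SVP in the gas phase.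

Now the starting point. The left side of the arrow has one molecule, and the count begins from it. The path through the saddle point also has a minimum at its reactant end, and that minimum is a starting point of its own. Counted from there, the step has a 43.2 kcal/mol barrier in electronic energy above the minimum at the reactant end of the path at ωB97M-V/def2-TZVP//B3LYP-D3(BJ)/def2-SVP in the gas phase.

Next comes the level of theory, with the geometries left as they are. Keeping the structures of the saddle point and of the minima on both sides as B3LYP-D3(BJ)/def2-SVP gave them, the barrier in electronic energy above the reactant at its lowest located minimum in the gas phase is 37.8 kcal/mol at B3LYP-D3(BJ)/def2-SVP, 36.2 kcal/mol at B3LYP-D3(BJ)/6-31G(d), 43.7 kcal/mol at M06-2X/6-311+G(d,p), 43.1 kcal/mol at PBE0-D3(BJ)/def2-SVP and 43.2 kcal/mol at ωB97M-V/def2-TZVP.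

Each of these can also be read as a shift against the level that produced the geometries. Take the three shifts one at a time. To begin with, going from B3LYP-D3(BJ)/def2-SVP to B3LYP-D3(BJ)/6-31G(d)//B3LYP-D3(BJ)/def2-SVP, in electronic energy in the gas phase, lowers the barrier, counted from the reactant at its lowest located minimum, by 1.6 kcal/mol. For the second, going from B3LYP-D3(BJ)/def2-SVP to M06-2X/6-311+G(d,p)//B3LYP-D3(BJ)/def2-SVP, in electronic energy in the gas phase, raises the barrier, counted from the reactant at its lowest located minimum, by 6.0 kcal/mol. For the third, going from B3LYP-D3(BJ)/def2-SVP to PBE0-D3(BJ)/def2-SVP//B3LYP-D3(BJ)/def2-SVP, in electronic energy in the gas phase, raises the barrier, counted from the reactant at its lowest located minimum, by 5.4 kcal/mol.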